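`C[C:7](=[CH2:5])[O:8][CH2:1]/[CH:2]=[CH:9]/C1OCCO1`

Six atoms carry every change in this rearrangement: C5, C7, O8, C1, C2 and C9, which at the saddle point form a ring of six atoms in a boat shape. The reactant `C[C:7](=[CH2:5])[O:8][CH2:1]/[CH:2]=[CH:9]/C1OCCO1` is an allyl vinyl ether. Its oxygen O8 joins the vinyl carbon C7, which also bears a methyl group, to the allylic methylene C1, and the remote alkene carbon C9 bears a dioxolane ring. In the product `C[C:7]([CH2:5][C@@H:9](C1OCCO1)[CH:2]=[CH2:1])=[O:8]`, C5-C9 is the new bond. O8-C1 breaks. C7-O8 rises to a double bond, the carbonyl group of a methyl ketone, and C1-C2 rises to a double bond, a terminal vinyl group. C5-C7 drops to a single bond, and C2-C9 drops to a single bond. C9 becomes a stereocentre.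

The saddle point and the minima on both sides were optimised at B3LYP-D3(BJ)/def2-SVP in the gas phase; every other level enters as a single point on those geometries. Two questions are then open. How high is the barrier at the geometry's own level? What does each of the other levels give for the same step?

As to the convention, barriers are counted from the reactant at its lowest located minimum; unless something else is named they are given in electronic energy, in the gas phase, at B3LYP-D3(BJ)/def2-SVP. At the geometry's own level the optimised structures yield a barrier of 29.0 kcal/mol in electronic energy above the reactant at its lowest located minimum at B3LYP-D3(BJ)/def2-SVP in the gas phase. The single point next in line returns a barrier of 33.2 kcal/mol in electronic energy above the reactant at its lowest located minimum at B3LYP/6-31G(d)//B3LYP-D3(BJ)/def2-SVP in the gas phase. With the same basis set and another functional comes a barrier of 36.1 kcal/mol in electronic energy above the reactant at its lowest located minimum at M06-2X/6-31G(d)//B3LYP-D3(BJ)/def2-SVP in the gas phase. Then stands a barrier of 36.0 kcal/mol in electronic energy above the reactant at its lowest located minimum at ωB97X-D/def2-SVP//B3LYP-D3(BJ)/def2-SVP in the gas phase. The final entry of the series is a barrier of 35.3 kcal/mol in electronic energy above the reactant at its lowest located minimum at ωB97M-V/def2-TZVP//B3LYP-D3(BJ)/def2-SVP in the gas phase.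

The reaction energies are taken in the same order. The step has a reaction energy in electronic energy between the separate, relaxed molecules of the two sides at B3LYP-D3(BJ)/def2-SVP in the gas phase that comes to -21.6 kcal/mol. Next comes a reaction energy in electronic energy between the separate, relaxed molecules of the two sides at B3LYP/6-31G(d)//B3LYP-D3(BJ)/def2-SVP in the gas phase that comes to -17.8 kcal/mol. The third level in the series has a reaction energy in electronic energy between the separate, relaxed molecules of the two sides at M06-2X/6-31G(d)//B3LYP-D3(BJ)/def2-SVP in the gas phase that comes to -21.0 kcal/mol. After it stands a reaction energy in electronic energy between the separate, relaxed molecules of the two sides at ωB97X-D/def2-SVP//B3LYP-D3(BJ)/def2-SVP in the gas phase that comes to -23.2 kcal/mol. The series closes with a reaction energy in electronic energy between the separate, relaxed molecules of the two sides at ωB97M-V/def2-TZVP//B3LYP-D3(BJ)/def2-SVP in the gas phase that comes to -21.6 kcal/mol.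

There remain the shifts of the barrier against the geometry's own level. Set against B3LYP-D3(BJ)/def2-SVP, B3LYP/6-31G(d)//B3LYP-D3(BJ)/def2-SVP raises the barrier, counted from the reactant at its lowest located minimum, by 4.2 kcal/mol, both in electronic energy in the gas phase. Set against B3LYP-D3(BJ)/def2-SVP, M06-2X/6-31G(d)//B3LYP-D3(BJ)/def2-SVP raises the barrier, counted from the reactant at its lowest located minimum, by 7.1 kcal/mol, both in electronic energy in the gas phase. Set against B3LYP-D3(BJ)/def2-SVP, ωB97X-D/def2-SVP//B3LYP-D3(BJ)/def2-SVP raises the barrier, counted from the reactant at its lowest located minimum, by 7.0 kcal/mol, both in electronic energy in the gas phase. Set against B3LYP-D3(BJ)/def2-SVP, ωB97M-V/def2-TZVP//B3LYP-D3(BJ)/def2-SVP raises the barrier, counted from the reactant at its lowest located minimum, by 6.4 kcal/mol, both in electronic energy in the gas phase.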